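How far along its path does the saddle point of this step lie, and does the step stand with the others of its class?

Let us begin with what the drawing carries at the reacting atoms, and for that we need the whole step in front of us: `O=[C:7]([CH:1]=[N+:6]=[N-:4])[CH2:5]Cc1ccc(Cl)cc1>>[N:4]#[N:6].O=[C:7]=[CH:1][CH2:5]Cc1ccc(Cl)cc1`. On the left stands one molecule, `[N-:4]=[N+:6]=[CH:1][C:7](=O)[CH2:5]Cc1ccc(Cl)cc1`, a diazo ketone. C1 bears one hydrogen and the diazo group, which is joined to C1 through N6 and has N4 at its outer end. N6 carries the positive formal charge and N4 the negative one. C7 is the carbonyl carbon: it bears the oxygen, and its two carbon neighbours are C1 and C5. C5 is a methylene carbon. Its other neighbour is a second methylene group, and that group carries a benzene ring with chlorine para to the chain. None of the atoms of that ring is labelled, and none of its bonds is among those that change. On the right stand two molecules, `N#N` and `O=C=CCCc1ccc(Cl)cc1`, and neither carries a formal charge.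

The step drawn here, read from left to right, is a Wolff rearrangement.

Now let us read the change atom by atom, in the same step throughout. C1-N6 breaks, and the two nitrogen atoms leave as a molecule of their own. N6-N4 is drawn as a double bond in the diazo ketone and as a triple bond in the dinitrogen. C5-C7 breaks as well, and C5-C1 forms, so the methylene end of the chain has moved from the carbonyl carbon to its neighbour. That makes one bond formed and two broken. C7-C1 is drawn as a single bond on the left, and it rises to a double bond. The oxygen stays on C7 throughout, so C7 ends with two neighbours, the oxygen and C1, in the ketene. C1 keeps its hydrogen and now bears C7 and C5. The second methylene group, the benzene ring and the chlorine travel along with C5.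

How far a bond has come means the share that it has made of its change in Wiberg bond order between the path's two ends; energies are electronic, at B3LYP-D3(BJ)/def2-SVP, in the gas phase, counted from the minimum at the reactant end of the path. This step's barrier is 43.4 kcal/mol and its reaction energy -21.6 kcal/mol. The saddle point has C5-C1 at 2.22 Å (bond order 0.18), C5-C7 at 1.59 Å (bond order 0.81) and C1-N6 at 2.20 Å (bond order 0.21). At the saddle point the three forming and breaking bonds have come 40% of their way on the mean; its class, 90 steps computed alike, has a median of 40%, with eight of ten from 39% to 41%: this step lies at that median. Up to a reaction energy of -23.2 kcal/mol, their median, these steps make up the more downhill half, with saddle points at a median of 40%; the other half at 40%: within a point of each other: in this class the two halves do not part; this step is of the less downhill half. The 87 classes computed alike, cut in three by their median reaction energies: in the most downhill third (-107.9 kcal/mol to -31.5 kcal/mol) the classes' saddle points lie at a median of 27%, in the middle third at 39%, in the third at the uphill end (-9.5 kcal/mol to +39.7 kcal/mol) at 51%; this step's class, at -23.2 kcal/mol, is of the middle third; for related steps textbooks know this direction, the more downhill the earlier the saddle point, as the Hammond postulate. Within one point of the median of this step's class: there lie eight of ten or more of its steps, and so much a next step of the class has to allow for. On the same geometries the more reliable ωB97M-V/def2-TZVP gives this step a barrier of 32.9 kcal/mol and a reaction energy of -31.9 kcal/mol. At ωB97M-V/def2-TZVP the median reaction energy for this step's class would be about -33 kcal/mol in place of -23.2 kcal/mol.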